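Which bonds change in `C[N-:1][N+:9]#[C:5]C(F)(F)F.CC(=O)O[CH:8]=[CH2:2]>>CC(=O)O[C@@H:8]1[C:5](C(F)(F)F)=[N:9][N:1](C)[CH2:2]1`, and how high is the barrier?

Two bonds have to be made, C5-C8 and N1-C2, and neither exists in the reactants as drawn. Two bonds already present have to give up order, and each survives into the product: C5-N9 drops to a double bond from the triple bond of the reactant, and C8-C2 drops to a single bond. Now take the partners one at a time.

One partner is a nitrile imine, a chain of three atoms. N1 stands at one end, with a methyl group and a formal negative charge. N9 stands in the middle with a formal positive charge. C5 stands at the other end, triply bonded to N9 and carrying a trifluoromethyl group. The other partner is vinyl acetate. Its double bond joins C8, which carries the acetate oxygen and one hydrogen, to C2, a methylene end.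

Now read across the arrow. The two ends of the chain, C5 and N1, each take one carbon of the double bond: C5 joins C8, and N1 joins C2. In the drawn product the acetate-bearing carbon is bonded to the carbon with the trifluoromethyl group. Walk round the product ring and you meet C8, C5, N9, N1, C2 and then C8 again: a ring of five atoms. C5 is doubly bonded to N9, N1 still carries its methyl group, and C2 is now a ring methylene. N1-N9 is drawn single on both sides of the arrow, and the formal charges on N1 and N9 are absent from the product. C8 is a stereocentre as drawn.

At the transition state the reacting atoms form a ring of five atoms. The step runs through one saddle point between the complex of the two partners and the product. Its height is the other part of your question.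

Energies are electronic, at B3LYP-D3(BJ)/def2-SVP; the barrier is counted from the complex of the two partners; each number in a solvent rests on single points at the gas-phase geometries and is set against the gas phase; 0.5 kcal/mol or less counts as about the same.

For this step the calculation finds a barrier of 8.9 kcal/mol in the gas phase.

For acetonitrile, the conductor-like model raises the barrier by 0.6 kcal/mol; SMD raises it by 0.4 kcal/mol: the second counts as about the same as in the gas phase.

For toluene, the conductor-like model raises the barrier by 0.4 kcal/mol; SMD leaves it unchanged to the tenth of a kcal/mol: both count as about the same as in the gas phase.

In the conductor-like model the barrier comes out about the same in acetonitrile and in toluene: 0.2 kcal/mol apart.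

By charge is meant the IAO charge.

The labelled atoms are N1, N9 and C5 of the one partner and C8 and C2 of the other: C5-C8 and N1-C2 form, C5-N9 drops to a double bond, C8-C2 drops to a single bond, and N1-N9 stands drawn single on both sides.

The labelled atoms bear 0.22 e less charge, whatever its sign, at the transition state than at the reactant end of the path.

In every 100 steps computed alike whose labelled atoms bear over 0.10 e less charge, signs aside, at the transition state, acetonitrile in the conductor-like model lowers the barrier in 31, raises it in 32 and leaves it about the same in 37: this step belongs to the 32 with the higher barrier; in SMD acetonitrile leaves this step's barrier about the same.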